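Start at the reactant end of the path, where no bond has started to change yet. The whole step as drawn is `C1COC([C:9]#[N+:1][N-:5][CH:8]=[CH2:4])O1>>C1COC([C:9]2=[N:1][N:5]=[CH:8][CH2:4]2)O1`. As drawn, from left to right, this step is a 1,5-electrocyclisation of an N-vinyl nitrile imine.

Now the reactant, atom by atom. It is an open chain hung on a ring. The ring is five-membered, with three carbons and two oxygens, and its carbon between the two oxygens carries one hydrogen and the chain. That acetal carbon is bonded straight to C9, and C9 has no other partner besides N1. C9-N1 is drawn as a triple bond. N1 has the formal plus charge and N5, next to it, the formal minus charge; neither nitrogen carries a hydrogen or any group. N5 is bonded to C8, which carries one hydrogen, and C8-C4 is drawn as a double bond. C4 is a methylene end, with two hydrogens. Read along the chain, the reacting atoms are C9, N1, N5, C8 and C4, in that order, with the acetal ring on one terminus and bare hydrogens on the other.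

Now the product. C9-C4 forms, joining the two termini of that chain. N5-C8 rises to a double bond. C8-C4 drops to a single bond. C9-N1 goes from the triple bond of the reactant to the double bond of the product. N1 and N5 stay bonded to each other, and nothing in the drawing comes apart into separate pieces. Both formal charges are gone: the product is drawn neutral at every atom.

The product has two rings, both five-membered, linked by one single bond. The new ring holds two adjacent nitrogens and three carbons. In it, C4 is a methylene group between C9 and C8. The acetal ring stands unchanged at both ends of the step, attached to C9 throughout. The inventory at the reacting atoms is short: C9 bears the acetal ring, C8 one hydrogen, C4 two hydrogens, and N1 and N5 bear nothing beyond their bonds within the chain.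

Energies are electronic, at B3LYP-D3(BJ)/def2-SVP in the gas phase, counted from the minimum at the reactant end of the path; how far a bond has come means the share made of its change in Wiberg bond order between the path's two ends. The barrier comes to 17.0 kcal/mol, the reaction energy to -38.1 kcal/mol. The saddle point has C9-C4 at 2.40 Å (bond order 0.33). There the forming bond has come 26% of its way; in its class, 104 steps computed alike, the median is 26% and eight of ten lie between 25% and 28%: this step lies at that median. Up to a reaction energy of -39.9 kcal/mol, their median, these steps make up the more downhill half, with saddle points at a median of 26%; the other half at 27%: within a point of each other: in this class the two halves do not part; this step is of the less downhill half. Its class beside two others computed alike, in the order of their median reaction energies; each gives that median and the median of how far the bonds have come at the saddle points: this step's class, 104 steps: -39.9 kcal/mol, 26%; a Wolff rearrangement, 103 steps: -23.2 kcal/mol, 40%; a [2+2] cycloreversion of a beta-lactone to a ketene and a carbonyl compound, 167 steps: +25.3 kcal/mol, 62%. In this step's class the bonds have come within 2 points of the class's median in eight of ten or more of the steps: so much to allow for on a next step of the class. On the same geometries the more reliable ωB97M-V/def2-TZVP gives this step a reaction energy of -49.6 kcal/mol. At ωB97M-V/def2-TZVP the median reaction energy for this step's class would be about -51 kcal/mol in place of -39.9 kcal/mol. At ωB97M-V/def2-TZVP the median reaction energy for the Wolff rearrangement would be about -33 kcal/mol in place of -23.2 kcal/mol.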